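`[CH3:1][OH:4].COC[C:2](c1ccccn1)=[O:6]>>[CH2:1]=[O:4].COC[C@H:2](c1ccccn1)[OH:6]`

`[CH3:1][OH:4].COC[C:2](CC(C)C)=[O:6]>>[CH2:1]=[O:4].COC[C@H:2](CC(C)C)[OH:6]`

Each of the two reactions drawn here, read from left to right, is an uncatalysed transfer of two hydrogens from an alcohol to a carbonyl group.

One group changes between these two drawings: the 2-pyridyl member has a pyridine ring on C2, and the isobutyl member has an isobutyl group there. That group sits directly on C2, the carbonyl carbon of the ketone and an atom that takes on a new bond in the reaction. The pyridine ring has six atoms, one of them nitrogen, and it is joined through the ring carbon next to that nitrogen. The isobutyl group is joined through its methylene carbon. The rest of the ketone is the same in both: C2 also carries a methoxymethyl group, and O6 is the carbonyl oxygen. The partner in both reactions is methanol, with C1 as its carbon and O4 as its oxygen, H1 on C1 and H4 on O4. H1 passes from carbon to carbon: H1-C1 breaks and H1-C2 forms. H4 passes from oxygen to oxygen: O4-H4 breaks and H4-O6 forms. C1-O4 rises to a double bond, and C2-O6 drops to a single bond. Methanol ends as formaldehyde. The ketone ends as a secondary alcohol, drawn as one mirror form, with C2 as its stereocentre.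

A barrier means, for both members, the height above the separated molecules; at 1.0 kcal/mol or less a gap counts as too close to call; the numbers compared are electronic energies in the gas phase; one set of geometries, from B3LYP-D3(BJ)/def2-SVP, serves both levels.

At B3LYP-D3(BJ)/def2-SVP the barrier is 23.2 kcal/mol for the 2-pyridyl member and 22.3 kcal/mol for the isobutyl member: 0.9 kcal/mol apart, and so too close to call.

The 2-pyridyl member's barrier stands at 28.8 kcal/mol and the isobutyl member's at 27.7 kcal/mol at B3LYP-D3(BJ)/def2-TZVP, a gap of 1.1 kcal/mol with the isobutyl member as the lower.

Between B3LYP-D3(BJ)/def2-SVP and B3LYP-D3(BJ)/def2-TZVP the two barriers move by +5.6 kcal/mol (the 2-pyridyl member) and +5.4 kcal/mol (the isobutyl member); the isobutyl member's barrier less the 2-pyridyl member's makes a gap of -0.9 kcal/mol before the change and of -1.1 kcal/mol after, a move of 0.2 kcal/mol.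

Taking the counted pairs of the class together, 250 pairs of 226 reactions, the median size of a barrier's move is 5.5 kcal/mol, that of a gap's move 0.4 kcal/mol; 0.8 kcal/mol or less is the move of eight gaps in ten; where the gap is called at B3LYP-D3(BJ)/def2-SVP, in 136 pairs, the order holds at B3LYP-D3(BJ)/def2-TZVP in 104, turns in none and is too close to call in 32; this pair is among those counted.

Turning to a further pair of the class, the gap at B3LYP-D3(BJ)/def2-TZVP is usually found within 0.8 kcal/mol of the gap at B3LYP-D3(BJ)/def2-SVP; a single barrier is another matter: its median move, 5.5 kcal/mol, is at least twice the gap's, 0.4 kcal/mol; what is counted is what the change of level does to a pair's gap, not the error of either level.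

With 0.2 kcal/mol, the move of this pair's gap lies within the allowance of 0.8 kcal/mol; at B3LYP-D3(BJ)/def2-SVP the two are too close to call; at B3LYP-D3(BJ)/def2-TZVP the isobutyl member has the lower barrier.

How often such an estimate holds was counted on some computed cases of the class; for further cases it may hold less often.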